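In `CC/[CH:4]=[CH:7]/[CH:5]=[CH2:6].c1coc(C[CH:9]=[O:1])c1>>CC[C@H:4]1[CH:7]=[CH:5][CH2:6][O:1][C@@H:9]1Cc1ccco1`, C4 carries an ethyl group and stands at one end of the four-carbon chain C4, C7, C5, C6, whose other end, C6, is a methylene end. The aldehyde carbon C9 is bonded to O1 and carries a methylene group that leads to a furan ring.

As drawn, from left to right, this step is a hetero-Diels-Alder reaction of a diene with a heterodienophile.

C4-C9 and C6-O1 form as new bonds. C7-C5 rises to a double bond, while C4-C7, C5-C6 and C9-O1 each drop to a single bond. The product holds a six-membered ring of O1, C9, C4, C7, C5 and C6. The transition state in question is exo, and its reacting atoms form a ring of six atoms.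

The forecaster reasoned that an aldehyde with only an alkyl group would not be electron poor. It reasoned too that a diene with only an ethyl group would not be strongly electron rich. The forecaster expected a large orbital gap between diene and carbonyl, and it reasoned that this gap would slow the step. The ethyl group on C4 should add to the barrier. For the energy of the reaction, the forecaster reasoned that a carbon-oxygen pi bond would be stronger than a carbon-carbon one. It expected a reaction less exothermic than a carbocyclic cycloaddition. A new six-membered ring with an internal double bond should still leave the step favorable.

For the numbers that follow, the level is ωB97M-V/def2-TZVP//B3LYP-D3(BJ)/def2-SVP in the gas phase, the energies are given in electronic energy and a barrier is counted from the separated molecules, unless something else is named. The calculation finds a barrier of 25.2 kcal/mol in electronic energy above the separated molecules at ωB97M-V/def2-TZVP//B3LYP-D3(BJ)/def2-SVP in the gas phase. As to the climb, the blind forecast of 32.0 kcal/mol for the barrier in electronic energy above the separated molecules at ωB97M-V/def2-TZVP//B3LYP-D3(BJ)/def2-SVP in the gas phase lies 6.8 kcal/mol over the calculated value.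

That count starts from the separated molecules. The complex that they form offers another starting point, and from it the same saddle point stands at a barrier of 29.0 kcal/mol in electronic energy above the complex of the two partners at ωB97M-V/def2-TZVP//B3LYP-D3(BJ)/def2-SVP in the gas phase. The distance between these two zeros can also be stated at the level of the geometries. There, counted from the complex of the two partners the barrier in electronic energy at B3LYP-D3(BJ)/def2-SVP in the gas phase is 5.3 kcal/mol higher than counted from the separated molecules. The depth of the complex is no sharp number here: in a double-zeta basis close partners borrow each other's basis functions, and that lowers both the complex and the transition state by a few kcal/mol against the separated molecules.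

The next comparison keeps the structures and changes the level. Level after level on the same structures (the saddle point and the minima on both sides, from B3LYP-D3(BJ)/def2-SVP), the barrier in electronic energy above the separated molecules in the gas phase reads 19.6 kcal/mol at B3LYP-D3(BJ)/def2-SVP, 23.5 kcal/mol at B3LYP-D3(BJ)/def2-TZVP, 23.0 kcal/mol at ωB97X-D/def2-SVP and 25.2 kcal/mol at ωB97M-V/def2-TZVP. Two shifts are stated against the level of the geometries. With the functional kept and the basis changed, going from B3LYP-D3(BJ)/def2-SVP to B3LYP-D3(BJ)/def2-TZVP//B3LYP-D3(BJ)/def2-SVP, in electronic energy in the gas phase, raises the barrier, counted from the separated molecules, by 3.9 kcal/mol. With the functional changed, going from B3LYP-D3(BJ)/def2-SVP to ωB97X-D/def2-SVP//B3LYP-D3(BJ)/def2-SVP, in electronic energy in the gas phase, raises the barrier, counted from the separated molecules, by 3.4 kcal/mol.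

The step leads to the ring of the product. The path ends at a reaction energy of -23.5 kcal/mol in electronic energy between the minima at the two ends of the path at ωB97M-V/def2-TZVP//B3LYP-D3(BJ)/def2-SVP in the gas phase. The level of the geometries has a reaction energy of -20.2 kcal/mol in electronic energy between the minima at the two ends of the path at B3LYP-D3(BJ)/def2-SVP in the gas phase. The separated species show a reaction energy of -27.3 kcal/mol in electronic energy between the separate, relaxed molecules of the two sides at ωB97M-V/def2-TZVP//B3LYP-D3(BJ)/def2-SVP in the gas phase. The blind forecast of -15.0 kcal/mol for the reaction energy in electronic energy between the separate, relaxed molecules of the two sides at ωB97M-V/def2-TZVP//B3LYP-D3(BJ)/def2-SVP in the gas phase lies 12.3 kcal/mol over the calculated value.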